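`C[Si:9](C)(C1CCCC1)[CH2:4][C:2]#[N:5]`

Si9-N5 is the bond to make and Si9-C4 the bond to break in `C[Si:9](C)(C1CCCC1)[CH2:4][C:2]#[N:5]>>C[Si:9](C)(C1CCCC1)[N:5]=[C:2]=[CH2:4]`. Read the left side: silicon carries two methyl groups and a cyclopentyl group, and its fourth bond goes to the methylene carbon C4. C4 is joined to C2, and C2 is triple-bonded to N5. Read the right side: the same silicon with the same three groups now sits on N5, and N5, C2 and C4 form a chain with two double bonds. C4-C2 gains double-bond character. C2-N5 is drawn triple on the left and double on the right.

The step drawn here, read from left to right, is a 1,3 shift of silicon from carbon to nitrogen in alpha-silyl nitriles.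

Reading this as a chemist who has to work with a number, I have two questions. How high is the climb from the reactant to the saddle point? And how far does that number differ from level to level, with the structures left alone?

The saddle point and the minima on both sides were optimised at B3LYP-D3(BJ)/def2-SVP in the gas phase. Every other level here is a single point on those geometries. For all that comes next, unless something else is named, barriers are counted from the reactant at its lowest located minimum and given in electronic energy, in the gas phase, at B3LYP-D3(BJ)/def2-SVP.

The shifts come before the barriers themselves, one level at a time. Start with the level that keeps the basis set of the optimisation: going from B3LYP-D3(BJ)/def2-SVP to B3LYP/def2-SVP//B3LYP-D3(BJ)/def2-SVP, in electronic energy in the gas phase, raises the barrier, counted from the reactant at its lowest located minimum, by 1.6 kcal/mol. Now a change of both functional and basis set: going from B3LYP-D3(BJ)/def2-SVP to M06-2X/def2-TZVP//B3LYP-D3(BJ)/def2-SVP, in electronic energy in the gas phase, lowers the barrier, counted from the reactant at its lowest located minimum, by 3.7 kcal/mol. A third functional and another basis set complete the round: going from B3LYP-D3(BJ)/def2-SVP to ωB97X-D/6-311+G(d,p)//B3LYP-D3(BJ)/def2-SVP, in electronic energy in the gas phase, raises the barrier, counted from the reactant at its lowest located minimum, by 2.4 kcal/mol.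

With those shifts in hand, take the barriers in the same order, beginning at the level of the geometry. The calculation gives a barrier of 55.2 kcal/mol above the reactant at its lowest located minimum, in electronic energy at B3LYP-D3(BJ)/def2-SVP in the gas phase. Next comes a barrier of 56.8 kcal/mol above the reactant at its lowest located minimum, in electronic energy at B3LYP/def2-SVP//B3LYP-D3(BJ)/def2-SVP in the gas phase. The following single point yields a barrier of 51.5 kcal/mol above the reactant at its lowest located minimum, in electronic energy at M06-2X/def2-TZVP//B3LYP-D3(BJ)/def2-SVP in the gas phase. The round closes with a barrier of 57.6 kcal/mol above the reactant at its lowest located minimum, in electronic energy at ωB97X-D/6-311+G(d,p)//B3LYP-D3(BJ)/def2-SVP in the gas phase.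

The other end of the step is a separate question: how does the product stand against the reactant at these same levels? In the same order, the optimised structures yield a reaction energy of 7.1 kcal/mol between the reactant and the product, each at its lowest located minimum, in electronic energy at B3LYP-D3(BJ)/def2-SVP in the gas phase. Next stands a reaction energy of 6.0 kcal/mol between the reactant and the product, each at its lowest located minimum, in electronic energy at B3LYP/def2-SVP//B3LYP-D3(BJ)/def2-SVP in the gas phase. After that the calculation arrives at a reaction energy of 7.7 kcal/mol between the reactant and the product, each at its lowest located minimum, in electronic energy at M06-2X/def2-TZVP//B3LYP-D3(BJ)/def2-SVP in the gas phase. The last single point brings a reaction energy of 11.0 kcal/mol between the reactant and the product, each at its lowest located minimum, in electronic energy at ωB97X-D/6-311+G(d,p)//B3LYP-D3(BJ)/def2-SVP in the gas phase.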